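A: Seeing `[H]/[N:8]=[C:9](C)/[CH:6]=[C:3](/O)[CH:7](N)O` set beside `C/[C:9]([NH2:8])=[CH:6]/[C:3](O)=[C:7](\N)O`, the forecaster thought at once of an intramolecular hydrogen shift. H7 sits on the saturated carbon C7 in the reactant and on the imine nitrogen N8 in the product.

B: Which atoms lie between the two ends?

A: C3, C6 and C9. With H7, C7 and N8 they make a ring of six atoms. C7-H7 breaks and N8-H7 forms. C7-C3 rises to a double bond, C3-C6 drops to a single bond, C9-C6 rises to a double bond and C9-N8 drops to a single bond.

B: What did the forecaster make of the groups on C7?

A: C7 carries an amino group and a hydroxyl group. The forecaster reasoned that their lone pairs should weaken the bond from C7 to hydrogen. It reasoned that the lone pair on the imine nitrogen should take up the hydrogen readily. The forecaster expected these features to put the barrier below that of an unassisted hydrocarbon shift of the same kind.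

B: And the geometry?

A: The forecaster pictured the hydrogen roughly midway between the carbon and the nitrogen. Both partial bonds should then be moderately stretched, and the saddle point would be central. The contact to nitrogen was expected to be the shorter of the two.

B: Then to the calculated saddle point. Where is H7?

A: The calculation gives lengths of 1.34 Å for N8-H7 and 1.39 Å for C7-H7 at the transition state. For reference, the bond being given up starts with C7-H7 at 1.10 Å at the reactant end of the path, and the new one ends with N8-H7 at 1.02 Å at the product end of the path.

B: How far have the two bonds changed?

A: A convention comes in here: bond orders are Wiberg bond orders in the IAO basis and charges are IAO charges. The saddle point shows a C7-H7 bond order of 0.43 at the transition state and an N8-H7 bond order of 0.45. By the calculation, on average the two forming and breaking bonds stand at 51% of their change in bond order.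

B: Does the path have any intermediate stop?

A: By the calculation, the path has a single stage, and along the path C7-H7 and N8-H7 change together.

B: Now the height.

A: The convention is this: what follows is electronic energy at B3LYP-D3(BJ)/def2-SVP in the gas phase wherever nothing else is named, with each barrier counted from the minimum at the reactant end of the path. The calculation gives a barrier of 24.8 kcal/mol in electronic energy above the minimum at the reactant end of the path at B3LYP-D3(BJ)/def2-SVP in the gas phase.

B: Item by item, then. On the barrier?

A: The blind forecast of 28.0 kcal/mol for the barrier in electronic energy above the minimum at the reactant end of the path at B3LYP-D3(BJ)/def2-SVP in the gas phase came out 3.2 kcal/mol too high.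

B: On the position of the saddle point?

A: The blind forecast that the transition state would be central holds: the saddle point is central.

B: On the bond to nitrogen?

A: The blind forecast of 1.32 Å for N8-H7 at the transition state came out 0.02 Å too short, which counts as a hit.

B: On the bond to carbon?

A: The forecast of 1.38 Å for C7-H7 came out 0.01 Å too short, which counts as a hit.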